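Notes on this step, for later. The forecaster saw the structures, the bonds that change, the level, the medium and what was asked, and it saw no number of the calculation. Drawn out, the step is `C/[N:6]=[CH:1]/[O:9][C:2](=O)c1ccc(C(F)(F)F)cc1>>C[N:6]([CH:1]=[O:9])[C:2](=O)c1ccc(C(F)(F)F)cc1`.

The step drawn here, read from left to right, is a Mumm rearrangement.

On the left, N6 carries a methyl group and is double-bonded to C1, and O9 links C1 to the carbonyl carbon C2. The aryl ring on C2 bears a trifluoromethyl group. On the right, N6 is bonded to the methyl group, to C1 and to C2. N6-C2 forms and O9-C2 breaks. C1-O9 rises to a double bond and C1-N6 drops to a single bond.

The forecaster expected the lone pair on N6 to attack C2 as O9-C2 loosened. It reasoned that the short chain through C1 would force this attack away from the ideal angle for a carbonyl. That geometry should cost energy even with a more stable product. The forecaster concluded that the barrier would stand well above a typical addition to a carbonyl. It thought the trifluoromethyl group would make C2 somewhat more electrophilic and lower the barrier slightly. It judged N6 a modest nucleophile.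

The forecaster judged the driving force moderate and expected the transition state to sit near the midpoint. C2 should pyramidalise toward a tetrahedral arrangement while still bound to both O9 and N6. The forecaster pictured two partial bonds of comparable length. It expected N6-C2 to be somewhat longer than O9-C2, since it thought bond formation to nitrogen would trail slightly. The position should then be central, like neither the reactant nor the product.

Now the energies. Barriers are counted from the reactant at its lowest located minimum; unless something else is named they are given in electronic energy, in the gas phase, at ωB97M-V/def2-TZVP//B3LYP-D3(BJ)/def2-SVP. The step as a whole comes with a reaction energy of -17.4 kcal/mol in electronic energy between the separate, relaxed molecules of the two sides at ωB97M-V/def2-TZVP//B3LYP-D3(BJ)/def2-SVP in the gas phase. For the climb, the calculation arrives at a barrier in electronic energy above the reactant at its lowest located minimum at ωB97M-V/def2-TZVP//B3LYP-D3(BJ)/def2-SVP in the gas phase that comes to 24.2 kcal/mol. The blind forecast of 31.0 kcal/mol for the barrier in electronic energy above the reactant at its lowest located minimum at ωB97M-V/def2-TZVP//B3LYP-D3(BJ)/def2-SVP in the gas phase was 6.8 kcal/mol too high.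

Then the geometry. For the new bond, the path ends with N6-C2 measuring 1.42 Å at the product end of the path, and the saddle point has N6-C2 measuring 1.90 Å at the transition state. The forecast of 1.95 Å for N6-C2 was 0.05 Å too long, which counts as a hit. The old bond comes next: the path opens with O9-C2 measuring 1.40 Å at the reactant end of the path, and the saddle point has O9-C2 measuring 1.81 Å at the transition state. The forecast of 1.85 Å for O9-C2 was 0.04 Å too long, which counts as a hit.

What about the electrons? Charges are IAO charges and bond orders are Wiberg bond orders in the IAO basis, at B3LYP-D3(BJ)/def2-SVP. The acyl carbon starts with 0.53 e on C2 at the reactant end of the path, and the saddle point has 0.48 e on C2 at the transition state. The oxygen starts with -0.34 e on O9 at the reactant end of the path, and the saddle point has -0.43 e on O9 at the transition state. The nitrogen starts with -0.31 e on N6 at the reactant end of the path, and the saddle point has -0.26 e on N6 at the transition state.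

How far have the bonds come? The saddle point carries a bond order of 0.43 for N6-C2 and a bond order of 0.45 for O9-C2. Around C1 the optimised structure has a bond order of 1.32 for C1-O9 and a bond order of 1.60 for C1-N6. N6-C2 stands at 40% of its change in bond order, and O9-C2 stands at 51% of its change in bond order. The two forming and breaking bonds have made 45% of their change in bond order on average. The blind forecast that the transition state would be central holds: this is a central transition state.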